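Look at this step and ask yourself which bonds have to be made and which have to go: `COC(=O)[N:4]=[N+:2]=[N-:1].O=C1C=CC(=O)N1C[CH:6]=[CH2:5]>>COC(=O)[N:4]1[N:2]=[N:1][CH2:5][C@H:6]1CN1C(=O)C=CC1=O`. N4-C6 forms and N1-C5 forms. The drawing shows no bond that breaks outright. N4-N2 drops to a single bond, and C6-C5 drops to a single bond. The step drawn here, read from left to right, is a 1,3-dipolar cycloaddition of an azide to an alkene.

What do you read off the structures? N4 carries the ester group, and N1 is the terminal nitrogen of the azide. C5 is the methylene end of the alkene. C6 carries the methylene group that ties it to the nitrogen of a five-membered ring with two carbonyl groups. In the product, N4, N2, N1, C5 and C6 make up one ring. At the saddle point, the reacting atoms form a ring of five atoms.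

Where do the geometries come from? The saddle point and the minima on both sides were optimised at B3LYP-D3(BJ)/def2-SVP, and every other level you meet today is a single point on those geometries. So two questions are open. How high is the barrier at each level, and how far does each number stand from the one at the level of the geometries?

The level is B3LYP-D3(BJ)/def2-SVP in the gas phase, the energies are given in electronic energy and a barrier is counted from the separated molecules, unless something else is named. The calculation gives a barrier of 9.1 kcal/mol at B3LYP-D3(BJ)/def2-SVP in the gas phase, in electronic energy, above the separated molecules. Between the two sides it finds a reaction energy of -34.3 kcal/mol at B3LYP-D3(BJ)/def2-SVP in the gas phase, in electronic energy, between the separate, relaxed molecules of the two sides.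

Now take the single points one at a time. Begin with B3LYP/def2-SVP, which keeps the same basis set. Here you get a barrier of 17.8 kcal/mol at B3LYP/def2-SVP//B3LYP-D3(BJ)/def2-SVP in the gas phase, in electronic energy, above the separated molecules. The two sides are separated by a reaction energy of -24.8 kcal/mol at B3LYP/def2-SVP//B3LYP-D3(BJ)/def2-SVP in the gas phase, in electronic energy, between the separate, relaxed molecules of the two sides. How far is that barrier from the reference? With B3LYP-D3(BJ)/def2-SVP as the reference, B3LYP/def2-SVP//B3LYP-D3(BJ)/def2-SVP gives a barrier, counted from the separated molecules, that is 8.7 kcal/mol higher, in electronic energy in the gas phase.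

Then comes M06-2X/6-31G(d), whose name differs in both parts. Write down a barrier of 13.3 kcal/mol at M06-2X/6-31G(d)//B3LYP-D3(BJ)/def2-SVP in the gas phase, in electronic energy, above the separated molecules. Beside it goes a reaction energy of -41.2 kcal/mol at M06-2X/6-31G(d)//B3LYP-D3(BJ)/def2-SVP in the gas phase, in electronic energy, between the separate, relaxed molecules of the two sides. And the shift? With B3LYP-D3(BJ)/def2-SVP as the reference, M06-2X/6-31G(d)//B3LYP-D3(BJ)/def2-SVP gives a barrier, counted from the separated molecules, that is 4.2 kcal/mol higher, in electronic energy in the gas phase.

The last single point on your list again differs in both parts of its name. This single point yields a barrier of 16.8 kcal/mol at ωB97M-V/def2-TZVP//B3LYP-D3(BJ)/def2-SVP in the gas phase, in electronic energy, above the separated molecules. For the two sides you note a reaction energy of -34.3 kcal/mol at ωB97M-V/def2-TZVP//B3LYP-D3(BJ)/def2-SVP in the gas phase, in electronic energy, between the separate, relaxed molecules of the two sides. What is the shift this time? With B3LYP-D3(BJ)/def2-SVP as the reference, ωB97M-V/def2-TZVP//B3LYP-D3(BJ)/def2-SVP gives a barrier, counted from the separated molecules, that is 7.7 kcal/mol higher, in electronic energy in the gas phase.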